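`C[C@H]1[C@H](C(=O)N(C)C)[C@@H:9]2[CH:3]=[CH:2][C@H:1]1[C:5](=O)[O:7]2`

Take the bonds C1-C5 and C9-O7 and find them for yourself in this reaction: `C[C@H]1[C@H](C(=O)N(C)C)[C@@H:9]2[CH:3]=[CH:2][C@H:1]1[C:5](=O)[O:7]2>>O=[C:5]=[O:7].C[C@H]1[C@H](C(=O)N(C)C)[CH:9]=[CH:3][CH:2]=[CH:1]1`. As drawn, from left to right, this step is a retro-Diels-Alder loss of carbon dioxide from the bicyclic adduct of a 2-pyrone and an alkene.

What do you have on the left? One molecule, a bicyclic lactone with C1 and C9 as its bridgeheads, each bearing one hydrogen. Three bridges of two atoms each join those bridgeheads. In the first, C2 is bonded to C1, C3 is bonded to C9, and a double bond joins C2 and C3. In the second, C5 stands on C1 and carries a carbonyl oxygen, and O7 links C5 to C9. The third bridge is made of two saturated carbons: the one on C1 carries a methyl group, and the one on C9 carries a dimethylamide group.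

Which bonds must change? C1-C5 breaks and C9-O7 breaks: two bonds go, and no new bond joins atoms that were apart. Within the carbon skeleton, C1-C2 rises to a double bond, C3-C9 rises to a double bond, and C2-C3 drops to a single bond. Within the departing piece, O7-C5 rises to a double bond.

What do you end up with? Carbon dioxide, `O=[C:5]=[O:7]`, where C5 now bears only its two oxygens, and a six-membered carbon ring, `C[C@@H]1[CH:1]=[CH:2][CH:3]=[CH:9][C@H]1C(=O)N(C)C`, with a new diene running from C1 to C9.

Electronic energies in the gas phase, barriers from the reactant at its lowest located minimum; both levels on geometries from B3LYP-D3(BJ)/def2-SVP. This step's barrier reads 31.2 kcal/mol at B3LYP-D3(BJ)/def2-SVP and 38.4 kcal/mol at ωB97M-V/def2-TZVP, a move by +7.2 kcal/mol. That move has a median of +6.9 kcal/mol in its class (244 steps computed alike) and runs from +6.3 kcal/mol to +7.3 kcal/mol in eight of ten: this step lies inside that span. For a next step of this class computed alike, add the class's median to its barrier at B3LYP-D3(BJ)/def2-SVP and allow 0.6 kcal/mol either way for the barrier at ωB97M-V/def2-TZVP: it held in eight of ten or more of these steps. If nothing is added, this step's barrier at B3LYP-D3(BJ)/def2-SVP is 7.2 kcal/mol off the one at ωB97M-V/def2-TZVP; with the median added the sum reads 38.1 kcal/mol and misses by 0.3 kcal/mol: within the allowance. This step is one of the 244 steps counted.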